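As drawn, `[H]/N=[CH:3]/[C@@H:9](N)[CH2:8]C>>C/[CH:8]=[CH:9]/N.N=[CH2:3]` starts from an open chain of four carbons: C3 is an imine carbon with one hydrogen and a double bond to a nitrogen that bears its own hydrogen, its neighbour C9 is a stereocentre carrying an amino group and one hydrogen, and C8, next along the chain, is a methylene carbon bearing a methyl group, H8 and one further hydrogen. A carbon-hydrogen bond forms, a carbon-carbon bond breaks, a carbon-hydrogen bond breaks and a carbon-carbon single bond becomes a double bond: this pattern the step shares with the other members of its class, steps that start from one molecule, all from two public data sets, all recomputed alike. Membership goes by the changing bonds and by which of them share an atom, not by what else the molecule bears; the largest member has 10 non-hydrogen atoms. H8 passes from C8 to C3: the C8-H8 bond breaks and the C3-H8 bond forms. The C9-C3 bond, which joins the imine carbon to the stereocentre, breaks, and the chain comes apart into two molecules. C9-C8 rises to a double bond, and C9 ceases to be a stereocentre. At the saddle point C3, C9, C8 and H8 make up the ring of four reacting atoms. The products are `C/[CH:8]=[CH:9]/N`, an enamine in which C8 and C9 each now bear one hydrogen and the new double bond is drawn with the methyl and amino groups trans, and `[CH2:3]=N`, in which C3 now bears the former H8 beside its original hydrogen. Counted from the minimum at the reactant end of the path: electronic energies, gas phase, geometries from B3LYP-D3(BJ)/def2-SVP throughout. Between M06-2X/def2-TZVP and ωB97M-V/def2-TZVP this step's barrier moves by +0.9 kcal/mol: from 85.8 kcal/mol to 86.7 kcal/mol. Its class, 309 steps computed alike, has a median of +0.2 kcal/mol for that change, with eight of ten from -1.6 kcal/mol to +1.3 kcal/mol: this step lies inside that span. In the median the class hardly moves, by +0.2 kcal/mol: what matters is the allowance; take the barrier at M06-2X/def2-TZVP of a next step computed alike and add the median of its class; the barrier at ωB97M-V/def2-TZVP should lie within 1.8 kcal/mol of that: it held in eight of ten or more of these steps. Taken as it is, this step's barrier at M06-2X/def2-TZVP misses the one at ωB97M-V/def2-TZVP by 0.9 kcal/mol; adding the median gives 86.0 kcal/mol and leaves 0.7 kcal/mol: within the allowance. This step is one of the 309 steps counted.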